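`O=[C:9]1[CH:7]=[C:3](C(F)(F)F)[C@@H:4]1c1ccoc1`

The bonds that change here are C9-C4, C9-C7, C3-C4 and C7-C3, and you can find all four in the reaction as drawn: `O=[C:9]1[CH:7]=[C:3](C(F)(F)F)[C@@H:4]1c1ccoc1>>O=[C:9]=[CH:7]/[C:3](C(F)(F)F)=[CH:4]/c1ccoc1`. As drawn, from left to right, this step is an electrocyclic ring opening of a cyclobutenone to a vinylketene.

Start with the reactant, `O=[C:9]1[CH:7]=[C:3](C(F)(F)F)[C@@H:4]1c1ccoc1`. What is in the ring? Four carbons: C9, C7, C3 and C4, closed by the bond between C4 and C9. C9 is the carbonyl carbon, and it carries its oxygen by a double bond outside the ring. C7 bears one hydrogen and is joined to C3 by the ring's carbon-carbon double bond. C3 bears the trifluoromethyl group. C4 is the stereocentre of the molecule: it bears one hydrogen and a furan ring, attached through a beta carbon of that ring.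

What has to happen to these bonds? C9-C4 breaks, and that is the one bond lost outright; no bond forms between atoms that were apart. The other three change their order. C9-C7 rises to a double bond. C7-C3 drops to a single bond. C3-C4 rises to a double bond.

And what is new in the product, `O=[C:9]=[CH:7]/[C:3](=[CH:4]/c1ccoc1)C(F)(F)F`? The four-membered ring is gone, and an open chain runs from the oxygen through C9, C7 and C3 to C4. C9 now bears two double bonds, one to oxygen and one to C7. C4 is no longer a stereocentre: it is a doubly bonded carbon with its hydrogen and the furan ring.

Geometries from B3LYP-D3(BJ)/def2-SVP; on them electronic energies in the gas phase, barriers from the minimum at the reactant end of the path. 19.6 kcal/mol at B3LYP-D3(BJ)/def2-SVP, 18.5 kcal/mol at B3LYP-D3(BJ)/def2-TZVP: this step's barrier moves by -1.1 kcal/mol between the two. Its class, 91 steps computed alike, has a median of -1.4 kcal/mol for that change, with eight of ten from -1.9 kcal/mol to -1.1 kcal/mol: this step lies at the upper edge of that span. For a next step of this class computed alike: add the class's median to the barrier at B3LYP-D3(BJ)/def2-SVP and allow for 0.5 kcal/mol: so near the sum came to the barrier at B3LYP-D3(BJ)/def2-TZVP in eight of ten or more of these steps. Tried on this step: 18.2 kcal/mol expected, 18.5 kcal/mol found at B3LYP-D3(BJ)/def2-TZVP: off by 0.3 kcal/mol, inside the allowance.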